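`CC(C)OC[C@@:7]1([O:9]C)[N:4]=[N:1]1`

Start at C7, the one ring carbon: it carries a methoxy group through O9 and an isopropoxymethyl group through a methylene carbon, and it has no hydrogen. The other two ring atoms are N4 and N1, and neither bears anything beyond the ring. N4 and N1 are joined by a double bond and each has a single bond to C7, which makes a three-membered ring of C7, N4 and N1. Whole step as drawn: `CC(C)OC[C@@:7]1([O:9]C)[N:4]=[N:1]1>>CC(C)OC[C:7][O:9]C.[N:4]#[N:1]`. As drawn, from left to right, this step is a loss of dinitrogen from a diazirine to a carbene.

Worth noting for later: the molecule holds two ether oxygens. O9 is bonded directly to C7 and carries a methyl group. The side-chain oxygen stands outside the ring, bonded to the methylene carbon and to the isopropyl group.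

Now the bond changes, by label. C7-N4 breaks and C7-N1 breaks in the same step, so two bonds break and the ring is gone. As drawn, no bond forms. N4-N1 is a double bond in the reactant and a triple bond in the departing dinitrogen, which consists of N4 and N1 alone. The organic product is `C[O:9][C:7]COC(C)C`: C7 now bears two bonds, one to O9 and one to the methylene carbon, and it is the carbene carbon. O9-C7 is drawn single on both sides of the arrow. The side chain is drawn the same on both sides as well. Every species is drawn neutral.

On geometries from B3LYP-D3(BJ)/def2-SVP throughout: electronic energies in the gas phase, with barriers from the reactant at its lowest located minimum. At B3LYP/def2-SVP this step's barrier is 25.8 kcal/mol, at B3LYP-D3(BJ)/def2-SVP 25.3 kcal/mol: a move by -0.5 kcal/mol. Its class, 56 steps computed alike, has a median of -0.2 kcal/mol for that change, with eight of ten from -0.9 kcal/mol to +0.7 kcal/mol: this step lies inside that span. A small median move, -0.2 kcal/mol: what counts on a next step of this class computed alike is the allowance, 0.9 kcal/mol around the barrier at B3LYP/def2-SVP with the median added: it held in eight of ten or more of these steps. This step's own sum, 25.6 kcal/mol, misses its barrier at B3LYP-D3(BJ)/def2-SVP by 0.3 kcal/mol: within the allowance; taken as it is, the barrier at B3LYP/def2-SVP misses that at B3LYP-D3(BJ)/def2-SVP by 0.5 kcal/mol; this step is one of the 56 steps counted.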